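Which bonds have to be made and which broken in `CC[C:1]#[N+:7][O-:6].COC[C:3]#[CH:4]>>CC[c:1]1[n:7][o:6][c:3](COC)[cH:4]1`?

The step drawn here, read from left to right, is a 1,3-dipolar cycloaddition of a nitrile oxide to an alkyne.

Two bonds have to be made, C1-C4 and O6-C3, and none has to be broken. Take the nitrile oxide `CC[C:1]#[N+:7][O-:6]` to start with. Its reacting chain runs C1, N7, O6: C1 is triple-bonded to N7, N7 has a formal positive charge, and O6 has a formal negative one. C1 also bears an ethyl group. The alkyne `COC[C:3]#[CH:4]` is terminal: C4 bears the hydrogen, while C3 bears a methoxymethyl group, joined through its methylene carbon. The new bond C1-C4 links the carbon end of the chain to the hydrogen-bearing alkyne carbon, and the new bond O6-C3 links the oxygen end to the substituted alkyne carbon. In the product `CC[c:1]1[n:7][o:6][c:3](COC)[cH:4]1` the atoms C1, N7, O6, C3 and C4 make up a five-membered isoxazole ring, with no formal charge on N7 or O6. C4, with its hydrogen, lies between C1 and C3. C1-N7 and C4-C3, each drawn triple in its reactant, are ring bonds in the product.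

One level serves throughout, B3LYP-D3(BJ)/def2-SVP, and the energies are electronic; a barrier is counted from the separated molecules; every structure stays as optimised in the gas phase; a solvent model changes the energy alone.

For this step a barrier of 8.7 kcal/mol in the gas phase stands beside one of 9.8 kcal/mol in a conductor-like polarizable continuum model of toluene, a shift of +1.1 kcal/mol with the change of medium.

Taking the 285 counted steps of the class together, the same change of medium shifts the barrier by +1.1 kcal/mol in the median, and by +0.6 kcal/mol to +1.6 kcal/mol in eight of ten; this step is one of the counted; it lies within that span.

Where a further step of this class comes in, add 1.1 kcal/mol to its barrier in the gas phase to estimate the one in the conductor-like model of toluene; that estimate has a margin of 0.5 kcal/mol, the span's greatest distance from the median; no error of a continuum model is in that margin, only the spread of the shift.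

For the step at hand, 8.7 kcal/mol plus 1.1 kcal/mol gives 9.8 kcal/mol, the very value computed in the conductor-like model of toluene, to the tenth; with nothing added the gap would be 1.1 kcal/mol.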